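Which bonds have to be made, and which have to go from double to single, in `CC[CH:8]=[C:6]=O.CC[C:9](C)=[C:7]=O>>CC[C@H:8]1[C:6](=O)[C@:9](C)(CC)[C:7]1=O`?

As drawn, from left to right, this step is a [2+2] cycloaddition of two ketenes to a cyclobutane-1,3-dione.

Two bonds form, C8-C7 and C6-C9. C8-C6 drops to a single bond, and C9-C7 drops to a single bond. Each of these two is drawn as the carbon-carbon double bond of a ketene on the left. The carbon-oxygen double bonds at C6 and C7 are drawn on both sides of the arrow.

What are the two molecules that bring these atoms? One is the ketene `CC[CH:8]=[C:6]=O`. Its end carbon C8 bears an ethyl group and a hydrogen, and its central carbon C6 bears the oxygen. The other is the ketene `CC[C:9](C)=[C:7]=O`. Its end carbon C9 bears an ethyl group and a methyl group, and its central carbon C7 bears the oxygen. The two molecules thus differ at one place as drawn: a hydrogen on C8 stands against a methyl group on C9.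

Which atom meets which? Each new bond joins the end carbon of one ketene to the central carbon of the other. C8 bonds to C7, and C9 bonds to C6. The chain of atoms therefore closes: C8, C6, C9, C7 and back to C8.

What does the product look like? It is `CC[C@H:8]1[C:6](=O)[C@:9](C)(CC)[C:7]1=O`. Its skeleton holds a ring of four carbon atoms. C6 and C7 are the two carbonyl carbons, and each now stands between C8 and C9. C8 keeps its ethyl group and its hydrogen. C9 keeps its ethyl group and its methyl group, so C9 carries four carbon neighbours. The drawing fixes the configuration at C8 and at C9.

What flanks each new bond? C8-C7 has the ethyl group and the hydrogen at its C8 end and the carbonyl oxygen at its C7 end. C6-C9 has the carbonyl oxygen at its C6 end and the ethyl and methyl groups at its C9 end.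

Energies are electronic, at B3LYP-D3(BJ)/def2-SVP in the gas phase, counted from the complex of the two partners; how far a bond has come means the share made of its change in Wiberg bond order between the path's two ends. 22.2 kcal/mol up to the saddle point, -27.1 kcal/mol from end to end of the path. The saddle point has C8-C7 at 1.64 Å (bond order 0.75) and C6-C9 at 2.68 Å (bond order 0.15).

There the two forming bonds have come 48% of their way on the mean; in its class, 68 steps computed alike, the median is 39% and eight of ten lie between 29% and 47%: this step lies at the upper edge of that span, within a point of its end. Up to a reaction energy of -27.8 kcal/mol, their median, these steps make up the more downhill half, with saddle points at a median of 33%; the other half at 43%: in this class the bonds have come less far at the saddle points of the more downhill steps; this step is of the less downhill half. Its class beside two others computed alike, in the order of their median reaction energies; each gives that median and the median of how far the bonds have come at the saddle points: a 1,3-dipolar cycloaddition of a nitrile oxide to an alkyne, 118 steps: -76.2 kcal/mol, 18%; this step's class, 68 steps: -27.8 kcal/mol, 39%; a 1,5-shift of an acyl group between the two oxygens of an enol ester of a 1,3-dicarbonyl compound, 73 steps: +0.3 kcal/mol, 50%.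

Of every 100 steps of this step's class 99 have the bond in C8-C7's place further along at the saddle point, 1 the one in C6-C9's place, and in 0 the two are level or no call can be made; in this step C8-C7 is the further along. In this step's class the bonds have come within 10 points of the class's median in eight of ten or more of the steps: so much to allow for on a next step of the class; less far the more downhill that next step is.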